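Student: What is the barrier of this step, how much does it depend on the kind of calculation, and what do I allow for on a next step of its kind?

Tutor: Let us read the groups off the drawing: `C[C@H:8]1[C:7](=O)[NH:3][C@@H:2]1O>>C/[CH:8]=[CH:2]/O.O=[C:7]=[NH:3]`. On the left stands one molecule, a beta-lactam, whose four-membered ring is made of C2, N3, C7 and C8. C7 is the carbonyl carbon of the amide: it carries a doubly bonded oxygen and is bonded to C8 and N3. N3 is the amide nitrogen, with one hydrogen on it, and its second ring neighbour is C2. C2 carries a hydroxyl group and a hydrogen, so this ring carbon is bonded to both nitrogen and oxygen. C8 stands next to the carbonyl group and carries a methyl group and a hydrogen. C2 and C8 are joined to each other, and both are stereocentres as drawn.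

Steps of two public data sets, computed anew, with the same pattern of forming, breaking and order-changing bonds between the same elements make up its class.

Two ring bonds break, C8-C7 and C2-N3, and these two lie opposite each other in the ring. At the saddle point the reacting atoms form a ring of four atoms. One molecule becomes two in this step. C2-C8 rises to a double bond, and that fragment is an enol, with the hydroxyl group on C2 and the methyl group on C8. N3-C7 rises to a double bond, and that fragment is isocyanic acid, in which C7 now bears two double bonds, one to oxygen and one to N3, while N3 keeps its hydrogen.

Counted from the minimum at the reactant end of the path: electronic energies, gas phase, geometries from B3LYP-D3(BJ)/def2-SVP throughout.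

The barrier of this step: 44.3 kcal/mol at M06-2X/def2-TZVP; 44.3 kcal/mol at ωB97M-V/def2-TZVP; the move, 0.0 kcal/mol.

Eight of ten of the 85 steps of its class computed alike show a move between -0.3 kcal/mol and +1.7 kcal/mol, with a median of +0.6 kcal/mol: this step lies inside that span.

In eight of ten or more of these steps the class's median, added to the barrier at M06-2X/def2-TZVP, gave the barrier at ωB97M-V/def2-TZVP to within 1.1 kcal/mol: on a next step of the class computed alike allow for that much.

For this step too the sum came within the allowance: 44.9 kcal/mol, 0.6 kcal/mol from its barrier at ωB97M-V/def2-TZVP; with nothing added the two barriers lie 0.0 kcal/mol apart; this step is itself among the 85 steps counted.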